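Class, read the groups off this drawing: `CO[C:5]1=[C:4](C)[C@H:6]2[C:11](C)=[CH:3][C@@H:10]1[O:2][C:8]2=O>>CO[c:5]1[cH:10][cH:3][c:11](C)[cH:6][c:4]1C.O=[C:8]=[O:2]`. C8 carries a carbonyl oxygen and is bonded to O2 and C6. O2 links C8 to C10. C6 and C10 each carry one hydrogen. C5, beside C10, bears the methoxy group, while C4 and C11, both beside C6, each bear a methyl group. Which bonds must go? C6-C8 breaks and C10-O2 breaks, and the carbon dioxide bridge leaves the ring.

As drawn, from left to right, this step is a retro-Diels-Alder loss of carbon dioxide from the bicyclic adduct of a 2-pyrone and an alkyne.

What would you expect from the structures alone? The forecaster expected a strong release of energy, since the product ring should be aromatic and carbon dioxide should be an exceptionally stable fragment. The forecaster reasoned that C10-O2 would be the weaker bond and would stretch ahead of C6-C8. The forecaster thought that the methoxy group on C5 should help carry the partial positive charge at C10, but this is probably mistaken, since resonance spreads that charge to C4 and C11, not to C5. The forecaster judged that this unevenness would moderate the barrier.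

So how high is the barrier, and what do we count? Fix the convention: unless something else is named, barriers are counted from the reactant at its lowest located minimum and given in electronic energy, in the gas phase, at ωB97M-V/def2-TZVP//B3LYP-D3(BJ)/def2-SVP. The calculation gives a 19.2 kcal/mol barrier at ωB97M-V/def2-TZVP//B3LYP-D3(BJ)/def2-SVP in the gas phase, in electronic energy, above the reactant at its lowest located minimum. The blind forecast of 29.0 kcal/mol for the barrier in electronic energy above the reactant at its lowest located minimum at ωB97M-V/def2-TZVP//B3LYP-D3(BJ)/def2-SVP in the gas phase was 9.8 kcal/mol too high.

Now keep the saddle point and vary the kind of energy. With zero-point energy you get a 17.5 kcal/mol barrier at ωB97M-V/def2-TZVP//B3LYP-D3(BJ)/def2-SVP in the gas phase, in electronic energy with zero-point energy, above the reactant at its lowest located minimum. Next comes a 17.6 kcal/mol barrier at ωB97M-V/def2-TZVP//B3LYP-D3(BJ)/def2-SVP in the gas phase, in enthalpy, above the reactant at its lowest located minimum. The free energy brings a 17.3 kcal/mol barrier at ωB97M-V/def2-TZVP//B3LYP-D3(BJ)/def2-SVP in the gas phase, in free energy (harmonic, 1 atm), above the reactant at its lowest located minimum. The treatment of low modes after Grimme gives each vibration an entropy between that of a harmonic oscillator and that of a free rotor, the softer the vibration the closer to the rotor, while zero-point energy and enthalpy stay harmonic. That treatment yields a 17.4 kcal/mol barrier at ωB97M-V/def2-TZVP//B3LYP-D3(BJ)/def2-SVP in the gas phase, in free energy (low modes after Grimme, 1 atm), above the reactant at its lowest located minimum. Change the standard state, and you read a 17.3 kcal/mol barrier at ωB97M-V/def2-TZVP//B3LYP-D3(BJ)/def2-SVP in the gas phase, in free energy (harmonic, 1 M), above the reactant at its lowest located minimum. The same change under the low-mode treatment brings a 17.4 kcal/mol barrier at ωB97M-V/def2-TZVP//B3LYP-D3(BJ)/def2-SVP in the gas phase, in free energy (low modes after Grimme, 1 M), above the reactant at its lowest located minimum.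

What happens when you swap the method and hold the structures? With the saddle point and the minima on both sides kept as optimised at B3LYP-D3(BJ)/def2-SVP, the barrier in electronic energy above the reactant at its lowest located minimum in the gas phase comes to 14.4 kcal/mol at B3LYP-D3(BJ)/def2-SVP, 12.6 kcal/mol at B3LYP-D3(BJ)/def2-TZVP, 19.5 kcal/mol at M06-2X/6-311+G(d,p) and 19.2 kcal/mol at ωB97M-V/def2-TZVP. And level by level? With B3LYP-D3(BJ)/def2-SVP as the reference, B3LYP-D3(BJ)/def2-TZVP//B3LYP-D3(BJ)/def2-SVP gives a barrier, counted from the reactant at its lowest located minimum, that is 1.8 kcal/mol lower, in electronic energy in the gas phase. With B3LYP-D3(BJ)/def2-SVP as the reference, M06-2X/6-311+G(d,p)//B3LYP-D3(BJ)/def2-SVP gives a barrier, counted from the reactant at its lowest located minimum, that is 5.1 kcal/mol higher, in electronic energy in the gas phase.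

Last, surround the molecule with a continuum. The barrier, counted from the reactant at its lowest located minimum, falls by 2.1 kcal/mol on the way from the gas phase into a conductor-like polarizable continuum model of acetonitrile, at B3LYP-D3(BJ)/def2-SVP, in electronic energy. The barrier, counted from the reactant at its lowest located minimum, falls by 1.9 kcal/mol on the way from the gas phase into the SMD (solvation model based on density) continuum model of acetonitrile, at B3LYP-D3(BJ)/def2-SVP, in electronic energy. The other solvent comes next. The barrier, counted from the reactant at its lowest located minimum, falls by 1.1 kcal/mol on the way from the gas phase into a conductor-like polarizable continuum model of toluene, at B3LYP-D3(BJ)/def2-SVP, in electronic energy. The barrier, counted from the reactant at its lowest located minimum, moves by 0.9 kcal/mol on the way from the gas phase into the SMD (solvation model based on density) continuum model of toluene, at B3LYP-D3(BJ)/def2-SVP, in electronic energy: the two values count as about the same.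

Where does the step lead? The path ends with a -47.3 kcal/mol reaction energy at ωB97M-V/def2-TZVP//B3LYP-D3(BJ)/def2-SVP in the gas phase, in electronic energy, between the minima at the two ends of the path. The geometry's own level shows a -52.7 kcal/mol reaction energy at B3LYP-D3(BJ)/def2-SVP in the gas phase, in electronic energy, between the minima at the two ends of the path. Separation brings a -43.4 kcal/mol reaction energy at ωB97M-V/def2-TZVP//B3LYP-D3(BJ)/def2-SVP in the gas phase, in electronic energy, between the separate, relaxed molecules of the two sides. The blind forecast of -48.0 kcal/mol for the reaction energy in electronic energy between the separate, relaxed molecules of the two sides at ωB97M-V/def2-TZVP//B3LYP-D3(BJ)/def2-SVP in the gas phase was 4.6 kcal/mol too low.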